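Start with what hangs on the reacting atoms. The nitrile imine `[CH:5]#[N+:3][NH-:7]` carries one hydrogen on C5 and one on N7, with no other substituent, and N3 between them has the formal plus charge while N7 has the formal minus. The diene `C=CC[CH:2]=[CH2:1]` has two terminal alkenes joined through one methylene group. In the labelled alkene C1 is the methylene end, with two hydrogens and no substituent, and C2 is the inner carbon, which carries one hydrogen and the allyl group. So C2 is the substituted end of the alkene and C1 the unsubstituted end.

The reaction as drawn is `[CH:5]#[N+:3][NH-:7].C=CC[CH:2]=[CH2:1]>>C=CC[C@@H:2]1[CH:5]=[N:3][NH:7][CH2:1]1`. Reading across, C5 bonds to C2 and N7 bonds to C1, so the carbon end of the nitrile imine meets the substituted end of the alkene and the nitrogen end meets the unsubstituted one. Two new bonds form, C5-C2 and N7-C1, and a ring of five atoms closes in the product `C=CC[C@@H:2]1[CH:5]=[N:3][NH:7][CH2:1]1`: C1, C2, C5, N3 and N7. C2-C1 drops to a single bond. C5-N3, a triple bond as drawn, stands as a double bond in the ring, and N7 keeps its hydrogen. The formal charges on N3 and N7 are gone, so the product is drawn neutral. C2 is now a stereocentre bearing hydrogen, the allyl group, C1 and C5. The second alkene of the diene takes no part: it comes through unchanged at the end of the allyl group.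

How high is the barrier to this ring closure? No structure was relaxed in a solvent: each number there rests on single points at the gas-phase geometries and is set against the gas phase; energies are electronic, at B3LYP-D3(BJ)/def2-SVP, the barrier counted from the complex of the two partners; 0.5 kcal/mol or less counts as about the same. For these two partners the calculation arrives at a barrier of 11.2 kcal/mol in the gas phase. At this saddle point the reacting atoms form a ring of five atoms. In the conductor-like model acetonitrile raises the barrier by 0.6 kcal/mol and toluene raises it by 0.3 kcal/mol: the second counts as about the same as in the gas phase. In SMD acetonitrile leaves the barrier unchanged to the tenth of a kcal/mol and toluene lowers it by 0.2 kcal/mol: both count as about the same as in the gas phase. For acetonitrile SMD leaves the barrier 0.6 kcal/mol below the conductor-like model's, the larger of the two gaps between the models. By charge is meant the IAO charge. The labelled atoms are C5, N3 and N7 of the nitrile imine and C1 and C2 of the diene: at them C5-C2 and N7-C1 form, C5-N3 goes from triple to double as drawn, C2-C1 drops to a single bond, and N3-N7 is drawn single on both sides. At the transition state the labelled atoms bear 0.19 e less charge, signs aside, than at the reactant end of the path. In every 100 steps computed alike whose labelled atoms bear over 0.10 e less charge, signs aside, at the transition state, acetonitrile in the conductor-like model lowers the barrier in 31, raises it in 33 and leaves it about the same in 36: this step belongs to the 33 with the higher barrier; in SMD acetonitrile leaves this step's barrier about the same.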